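`C=C[CH2:5][CH2:7][O:9][C:1](SC)=[S:3]>>C=C[CH:5]=[CH2:7].CS[C:1](=[O:9])[SH:3]`

`CS[C:1](=[S:3])[O:9][CH2:7][CH2:5]C(F)(F)F>>CS[C:1]([SH:3])=[O:9].FC(F)(F)[CH:5]=[CH2:7]`

As drawn, from left to right, either reaction is a Chugaev elimination.

The two substrates differ in a single group: C5 carries an ethenyl group in the but-3-enyl member and a trifluoromethyl group in the 3,3,3-trifluoropropyl member. Each molecule is a methyl xanthate. Its alkyl chain is attached through O9 to the thiocarbonyl carbon C1, which also bears the methylthio group and is double-bonded to S3. The chain runs from O9 through the methylene carbon C7 to C5, and C5 carries H5. The same bonds change in both reactions. H5 passes from carbon to sulfur: H5-S3 forms and H5-C5 breaks. C7-O9 breaks as well. C5-C7 rises to a double bond, O9-C1 rises to a double bond, and C1-S3 drops to a single bond. The changed group therefore stands directly on a reacting atom, C5, which gives up H5. The but-3-enyl member yields butadiene, and the 3,3,3-trifluoropropyl member yields the alkene with its trifluoromethyl group on C5. Both members also yield one and the same further product, the methyl ester of dithiocarbonic acid, in which C1 is double-bonded to O9 and S3 bears the former H5.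

The numbers compared are electronic energies in the gas phase; one set of geometries, from B3LYP-D3(BJ)/def2-SVP, serves both levels; the zero of both barriers is the reactant at its lowest located minimum; which barrier is the lower is said only for gaps over 1.0 kcal/mol. At B3LYP-D3(BJ)/def2-SVP the barrier is 38.3 kcal/mol for the but-3-enyl member and 41.1 kcal/mol for the 3,3,3-trifluoropropyl member, a gap of 2.8 kcal/mol with the but-3-enyl member as the lower. For the but-3-enyl member the barrier at B3LYP-D3(BJ)/def2-TZVP is 36.8 kcal/mol, for the 3,3,3-trifluoropropyl member it is 39.3 kcal/mol: the two lie 2.5 kcal/mol apart, and the but-3-enyl member has the lower barrier. The barriers move by -1.5 kcal/mol for the but-3-enyl member and by -1.8 kcal/mol for the 3,3,3-trifluoropropyl member between B3LYP-D3(BJ)/def2-SVP and B3LYP-D3(BJ)/def2-TZVP; taken as the 3,3,3-trifluoropropyl member's barrier less the but-3-enyl member's, the gap is +2.8 kcal/mol at B3LYP-D3(BJ)/def2-SVP and +2.5 kcal/mol at B3LYP-D3(BJ)/def2-TZVP, a move of 0.3 kcal/mol. With 75 pairs of 92 reactions of this class counted, by size, the median move is 1.8 kcal/mol for a barrier and 0.6 kcal/mol for a gap, and eight gaps of ten move by 1.1 kcal/mol or less; of the 56 pairs whose gap is called at B3LYP-D3(BJ)/def2-SVP, the order is kept at B3LYP-D3(BJ)/def2-TZVP by 43, turned round by none and too close to call for 13; this pair is one of those counted. As for a further pair of this class, the estimate of the gap at B3LYP-D3(BJ)/def2-TZVP is the gap at B3LYP-D3(BJ)/def2-SVP, to within 1.1 kcal/mol in eight cases of ten; a single barrier is another matter: its median move, 1.8 kcal/mol, is at least twice the gap's, 0.6 kcal/mol; these numbers are on the change of level alone, not on how true either level is. Here the gap moves by 0.3 kcal/mol and so lies within the 1.1 kcal/mol that eight of ten keep; the order of the two holds, with the but-3-enyl member the lower at B3LYP-D3(BJ)/def2-SVP as at B3LYP-D3(BJ)/def2-TZVP.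

How often such an estimate holds was counted on some computed cases of the class; for further cases it may hold less often.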